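`[CH3:6][OH:9].COC[C:4](C(OC)OC)=[O:2]`

The bonds to be made and broken, H6-C4, H9-O2, H6-C6 and O9-H9, belong to the reaction `[CH3:6][OH:9].COC[C:4](C(OC)OC)=[O:2]>>[CH2:6]=[O:9].COC[C@H:4](C(OC)OC)[OH:2]`. As drawn, from left to right, this step is an uncatalysed transfer of two hydrogens from an alcohol to a carbonyl group. The alcohol is methanol, `[CH3:6][OH:9]`: its carbon C6 bears H6 and two further hydrogens and is joined to O9, which bears H9. The carbonyl partner is the ketone `COC[C:4](=[O:2])C(OC)OC`, in which C4 is doubly bonded to O2. Beyond O2, C4 bears two carbon substituents: a methoxymethyl group and a dimethoxymethyl group, whose carbon holds two methoxy groups and one hydrogen. Neither molecule contains a ring or a formal charge, and the methoxy groups keep all their bonds as drawn. C4 and C6 are not bonded to each other on either side of the reaction, so the two carbon skeletons stay separate. H6 is bound to carbon on both sides: H6-C6 breaks and H6-C4 forms. H9 is bound to oxygen on both sides: O9-H9 breaks and H9-O2 forms. In the same step, C6-O9 rises to a double bond and C4-O2 drops to a single bond. The methanol unit thus leaves as formaldehyde, `[CH2:6]=[O:9]`, with two hydrogens remaining on C6. The other product, `COC[C@@H:4]([OH:2])C(OC)OC`, is a secondary alcohol: C4 now bears the former H6 and the hydroxyl oxygen O2 beside its two original substituents, and it is drawn as a stereocentre of defined configuration. The geometries come from B3LYP-D3(BJ)/def2-SVP; the barriers, electronic energies in the gas phase, count from the separated molecules. +1.8 kcal/mol: by so much this step's barrier moves from M06-2X/def2-TZVP, 27.0 kcal/mol, to ωB97M-V/def2-TZVP, 28.8 kcal/mol. That move has a median of +1.3 kcal/mol in its class (92 steps computed alike) and runs from +0.9 kcal/mol to +1.6 kcal/mol in eight of ten: this step lies over the upper end of that span. In eight of ten or more of these steps the class's median, added to the barrier at M06-2X/def2-TZVP, gave the barrier at ωB97M-V/def2-TZVP to within 0.4 kcal/mol: on a next step of the class computed alike allow for that much. This step's own sum, 28.3 kcal/mol, misses its barrier at ωB97M-V/def2-TZVP by 0.5 kcal/mol: more than the allowance; taken as it is, the barrier at M06-2X/def2-TZVP misses that at ωB97M-V/def2-TZVP by 1.8 kcal/mol; this step is itself among the 92 steps counted.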